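`CO[B:3](OC)[CH2:2][C:9]#[C:8]CC#N.FC[CH:7]=[O:1]`

Notes, for later. Start from the ring of six atoms, B3, O1, C7, C8, C9 and C2, in which the bonds change, as drawn in `CO[B:3](OC)[CH2:2][C:9]#[C:8]CC#N.FC[CH:7]=[O:1]>>CO[B:3](OC)[O:1][C@H:7](CF)[C:8](CC#N)=[C:9]=[CH2:2]`. The step drawn here, read from left to right, is a propargylboration of an aldehyde, in which the far end of the triple bond takes the carbonyl carbon over a ring of six. Partner A is `CO[B:3]([CH2:2][C:9]#[C:8]CC#N)OC`, which bears C2, B3, C8 and C9, and partner B is `[O:1]=[CH:7]CF`, which bears O1 and C7.

Reading the drawing: C8-C7 and B3-O1 form, and C2-B3 breaks. C9-C2 rises to a double bond, O1-C7 drops to a single bond, and C8-C9 is drawn triple on the left and double on the right. B3 carries two methoxy groups on both sides. C8 carries a methylene with the cyano group on it, and C7 carries a fluoromethyl group.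

Questions for myself: how long is each of the three bonds at the saddle point, how far has each come, which partner gives up electrons, and what does it cost to bend each partner into shape?

The optimised saddle point has 2.24 Å for C8-C7 and 1.58 Å for B3-O1 and 1.75 Å for C2-B3 at the transition state. For scale, the calculation has C2-B3 measuring 1.60 Å at the reactant end of the path, with C8-C7 measuring 1.53 Å at the product end of the path and B3-O1 measuring 1.37 Å.

Now progress. A note on terms: the bond orders are of Wiberg's kind, in the IAO basis and the charges are IAO charges, at B3LYP-D3(BJ)/def2-SVP. B3-O1 has covered 60% of the way to its product bond order at the transition state; C8-C7 has covered 28% of the way to its product bond order. C2-B3 has covered 28% of the way to its product bond order. On the sequence, along the path C2-B3 lags behind B3-O1, and along the path the bonds change in one stage.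

Where does the saddle point lie between the two ends? On average the three forming and breaking bonds stand at 39% of their change in bond order at the transition state, and the transition state is early.

Which way does charge go? Partner B has given up 0.08 e of charge at the transition state, and partner A has taken up 0.08 e of charge at the transition state.

On to energies. For all of them: the setting, unless another is named: electronic energy, ωB97M-V/def2-TZVP//B3LYP-D3(BJ)/def2-SVP, the gas phase, with a barrier measured from the separated molecules. How high is the climb? The calculation gives a barrier that comes to 7.0 kcal/mol in electronic energy above the separated molecules at ωB97M-V/def2-TZVP//B3LYP-D3(BJ)/def2-SVP in the gas phase.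

What does the bending cost? The electronic distortion energy of partner A at B3LYP-D3(BJ)/def2-SVP in the gas phase, 38.4 kcal/mol, is larger than that of partner B, 8.9 kcal/mol. Between the bent partners, the calculation finds an electronic interaction energy of -47.7 kcal/mol between the two distorted partners at the transition state at B3LYP-D3(BJ)/def2-SVP in the gas phase.

Where does the step end? The end point comes out as a reaction energy of -47.9 kcal/mol in electronic energy between the separate, relaxed molecules of the two sides at ωB97M-V/def2-TZVP//B3LYP-D3(BJ)/def2-SVP in the gas phase.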